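In `[H]/N=[CH:4]\[CH3:1].N[NH:3]N>>[CH4:1].[H]/N=[CH:4]\[N:3](N)N`, which bonds have to be made and broken, and how is the barrier of such a step corrected between two kinds of energy?

The bonds to make are C1-H3 and C4-N3, and the bonds to break are N3-H3 and C1-C4. A class here gathers steps in which the same bonds change; in this step a carbon-hydrogen bond forms, a carbon-nitrogen bond forms, a carbon-carbon bond breaks and a hydrogen-nitrogen bond breaks; its fellow members are steps that start from two molecules, from a public data set, recomputed here. The sorting looks at the changing bonds and at which of them share an atom, at nothing beyond in the molecules; the members hold up to 10 non-hydrogen atoms.

Now to the molecules as drawn. The one on the left is ethanimine, an imine with a carbon-nitrogen double bond. Its imine carbon, C4, bears one hydrogen, the imine nitrogen with its own hydrogen, and the methyl carbon C1, which carries three hydrogens. The other molecule is triazane, a chain of three nitrogen atoms joined by single bonds. Its central nitrogen, N3, bears H3 and two amino groups, which form the ends of the chain. C1-C4 lies in the imine and N3-H3 lies in triazane. Each new bond joins an atom of one molecule to an atom of the other. The reacting atoms C1, C4, N3 and H3 form a ring of four atoms at the saddle point. Among the products, methane is C1 with the former H3 as its fourth hydrogen. The new C4-N3 bond of the other product joins the imine carbon to a nitrogen whose remaining substituents are the two amino groups.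

Both barriers count from the separated molecules, at B3LYP-D3(BJ)/def2-SVP, with geometries and harmonic frequencies of that level, as ideal gases at 298.15 K and 1 atm each; in this class two molecules meet at the saddle point. From electronic to Gibbs free energy a barrier adds three changes: zero-point energy, thermal enthalpy, and entropy times minus the temperature. This step's barrier goes from 66.8 kcal/mol in electronic energy to 76.3 kcal/mol in free energy: by +9.5 kcal/mol. Taken alone the entropy term amounts to +12.1 kcal/mol; joining two freely moving molecules into one unit at the saddle point trades translation and rotation for vibration. 88 steps counted for the class: a median correction of +9.7 kcal/mol, four in five between +8.3 kcal/mol and +11.2 kcal/mol; this step's correction lies inside that range. Adding 9.7 kcal/mol to the electronic barrier of each of these steps gave the one in free energy to within 1.5 kcal/mol in at least four cases in five: the margin to keep. On this step the rule predicts 76.5 kcal/mol, the calculation finds 76.3 kcal/mol, 0.2 kcal/mol away, inside the margin. With the geometries unchanged, a better level, ωB97M-V/def2-TZVP, gives this step an electronic barrier of 74.0 kcal/mol.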